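The drawing comes first: `C[CH:3]=[N+:1]=[N-:6].CSC1=CC(=O)[CH:8]=[CH:7]C1=O>>CSC1=CC(=O)[C@@H:8]2[N:6]=[N:1][C@@H:3](C)[C@@H:7]2C1=O`. C3 carries a methyl group and one hydrogen, and N1 and N6 run on from it in a chain. C7 and C8 each carry one hydrogen, and each sits next to a ketone carbonyl of the six-membered ring. The methylthio group stands on the ring carbon joined to the carbonyl next to C7. Partner A is `C[CH:3]=[N+:1]=[N-:6]`, which bears N1, C3 and N6, and partner B is `CSC1=CC(=O)[CH:8]=[CH:7]C1=O`, which bears C7 and C8.

As drawn, from left to right, this step is a 1,3-dipolar cycloaddition of a diazo compound to an alkene.

The drawn product shows what has to change. C3-C7 forms, N6-C8 forms, and a five-membered ring closes through C3, N1, N6, C8 and C7. C3-N1 drops to a single bond, and so does C7-C8. The drawing leaves much open. How long are the forming bonds at the saddle point? Which partner gives up electrons? How high is the climb, and where does the step end?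

Distances are the plainest thing to ask for. The optimised saddle point, with a single imaginary frequency of 388i cm-1, has lengths of 2.17 Å for C3-C7 and 2.28 Å for N6-C8 at the transition state. Against these stand C3-C7 at 1.56 Å at the product end of the path and N6-C8 at 1.51 Å.

A length says nothing direct about bonding, so a second measure is needed. Here, by bond order is meant the Wiberg bond order in the IAO basis, by charge the IAO charge, at B3LYP-D3(BJ)/def2-SVP. How far has each new bond come? C3-C7 has made 38% of its change in bond order at the transition state, and N6-C8 has made 30% of its change in bond order. On average the two forming bonds stand at 34% of their change in bond order, and the transition state is early.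

What of the bonds already present in the two partners? The saddle point has a bond order of 1.25 for C3-N1 at the transition state, a bond order of 1.44 for C7-C8 and a bond order of 2.29 for N1-N6. Does the path pause anywhere? In the calculation, along the path the bonds change in one stage.

Now the direction of electron flow. The gap from the HOMO of partner A to the LUMO of partner B at B3LYP-D3(BJ)/def2-SVP, 2.2 eV, is smaller than the gap from the HOMO of partner B to the LUMO of partner A at B3LYP-D3(BJ)/def2-SVP, 5.5 eV, and partner A has given up 0.23 e of charge at the transition state.

Only the energies remain. The setting, unless another is named: enthalpy, ωB97M-V/def2-TZVP//B3LYP-D3(BJ)/def2-SVP, the gas phase, with a barrier measured from the complex of the two partners. The calculation gives an 11.7 kcal/mol barrier above the complex of the two partners, in enthalpy at ωB97M-V/def2-TZVP//B3LYP-D3(BJ)/def2-SVP in the gas phase. The step ends with a reaction energy of -26.8 kcal/mol between the minima at the two ends of the path, in enthalpy at ωB97M-V/def2-TZVP//B3LYP-D3(BJ)/def2-SVP in the gas phase.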